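In the reaction as drawn, `COc1ccccc1[C@:3]1(C)[CH2:5][N:1](C)[C:4]1=O>>COc1ccccc1[C:3](C)=[CH2:5].C[N:1]=[C:4]=O`, C3 carries a methyl group and a benzene ring with a methoxy group ortho to C3, N1 carries a methyl group, and C4 carries the carbonyl oxygen.

As drawn, from left to right, this step is a [2+2] cycloreversion of a beta-lactam to an alkene and an isocyanate.

The reactant `COc1ccccc1[C@:3]1(C)[CH2:5][N:1](C)[C:4]1=O` contains a four-membered ring of C3, C5, N1 and C4, in which C5 is a methylene carbon and C3, with four different substituents, is a stereocentre. N1 is an amide nitrogen, bonded directly to the carbonyl carbon C4, and C3 is the ring neighbour of C4 on its other side. Two bonds of this ring break, C3-C4 and C5-N1, and these two lie opposite each other. C3-C5 rises to a double bond, and N1-C4 rises to a double bond. The product side has no ring of these atoms and consists of two separate molecules. The alkene `[CH2:5]=[C:3](C)c1ccccc1OC` holds the new double bond between C3 and C5: C3, the former stereocentre, now bears the methyl group and the methoxyphenyl ring at one alkene end, and C5 is a terminal methylene end. The isocyanate `C[N:1]=[C:4]=O` holds the new double bond between N1 and C4: N1 now bears its methyl group and C4 as its two neighbours, and C4 stands between N1 and the oxygen, doubly bonded to both.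

B3LYP-D3(BJ)/def2-SVP, gas phase, for energies, geometries and harmonic frequencies alike; in this class one molecule passes through the saddle point, and both barriers count from the reactant at its lowest located minimum.

Vibrations keep half a quantum each even at absolute zero: the zero-point energy; its change on the way to the saddle point goes into the barrier.

The correction of -3.4 kcal/mol carries this step's electronic barrier, 59.8 kcal/mol, to the barrier with zero-point energy, 56.4 kcal/mol.

The median of the corrections over 46 counted steps of this class is -3.3 kcal/mol; between -3.5 kcal/mol and -2.5 kcal/mol lie four of five; the step told here lies inside that range.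

Taking 3.3 kcal/mol off the electronic barrier of each of these steps gave the one with zero-point energy to within 0.8 kcal/mol in at least four cases in five: the margin to keep.

Applied here the rule yields 56.5 kcal/mol, the calculation 56.4 kcal/mol; that leaves 0.1 kcal/mol, which is inside the margin.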